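`CO[C:4]1=[CH:7][CH2:5][O:1][S@@:2](=O)[CH2:6]1`

Six atoms form the ring in which everything happens: C4, C7, C5, O1, S2 and C6. I read the drawing on one path, `CO[C:4]1=[CH:7][CH2:5][O:1][S@@:2](=O)[CH2:6]1`, and on the other, `CO[C:4]1=[CH:7][CH2:5][O:1][S@:2](=O)[CH2:6]1`. These are mirror images, and either enantiomer can take either path. I walk round the ring once. C4 bears the methoxy group and a double bond to C7. C7 is joined to the methylene C5. C5 is joined to O1. O1 is joined to S2. S2 carries a second oxygen, outside the ring, and is joined to the methylene C6, which closes back onto C4.

Now I write the whole change for one path: `CO[C:4]1=[CH:7][CH2:5][O:1][S@@:2](=O)[CH2:6]1>>CO[C:4]([CH:7]=[CH2:5])=[CH2:6].O=[S:2]=[O:1]`. C6-S2 breaks. C5-O1 breaks. C4-C7 drops to a single bond. C6-C4 rises to a double bond. C7-C5 rises to a double bond. O1-S2 rises to a double bond. Two bonds break and the ring opens into two molecules: four carbons stay joined as the diene `C=CC(=C)OC`, and sulfur leaves with its two oxygens as `O=S=O`. That is the same list on both paths. So the fork lies in the name alone: one path is exo, the other endo.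

I want three answers. How far has each breaking bond stretched at each transition state? How high is each barrier? What at the transition state goes with the barrier?

I fix one term before going on. By bond order is meant the Wiberg bond order in the IAO basis, at B3LYP-D3(BJ)/def2-SVP. What do the two saddle points share? The transition state is central in both paths. Beside that, the two paths are about the same in the C5-O1 distance and the mean share of their change in bond order that the two breaking bonds have made, all at the transition state.

I spend my attention on what differs. I take the exo path and stop at its saddle point. It has C6-S2 at 2.21 Å and C5-O1 at 1.94 Å at the exo transition state. Beside those lengths I note a synchronicity of 0.93 at the exo transition state. Now the endo path. The optimised structure has C6-S2 at 2.12 Å and C5-O1 at 1.96 Å at the endo transition state, with a synchronicity of 0.83 at the endo transition state. On the endo path, which of the two breaking bonds has come further? At the endo transition state, C6-S2 is less advanced than C5-O1. I put the two paths next to each other for this bond: C6-S2 at the exo transition state, 2.21 Å, is longer than that bond at the endo transition state, 2.12 Å. Then the second contrast: the synchronicity at the endo transition state, 0.83, is smaller than that at the exo transition state, 0.93.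

Now the energies. Energies are given in electronic energy at ωB97M-V/def2-TZVP//B3LYP-D3(BJ)/def2-SVP in the gas phase, unless something else is named, and a barrier is counted from the reactant at its lowest located minimum. Where do the products lie against the reactant? The calculation finds that the reaction energy in electronic energy between the separate, relaxed molecules of the two sides at ωB97M-V/def2-TZVP//B3LYP-D3(BJ)/def2-SVP in the gas phase on the endo path, 8.7 kcal/mol, and that on the exo path, 8.7 kcal/mol, are about the same. Next, the barriers themselves. In the calculation, going from the endo path to the exo path raises the barrier in electronic energy above the reactant at its lowest located minimum at ωB97M-V/def2-TZVP//B3LYP-D3(BJ)/def2-SVP in the gas phase by 2.7 kcal/mol, from 21.4 kcal/mol to 24.1 kcal/mol. The endo path is favoured over the exo path, of the paths computed. I keep a second pair of barriers in view too, where the barrier in electronic energy above the reactant at its lowest located minimum at B3LYP-D3(BJ)/def2-SVP in the gas phase on the endo path, 17.9 kcal/mol, is lower than that on the exo path, 19.8 kcal/mol.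

Does the C6-S2 distance at the transition state go along with the barrier here? In this pair the lower barrier in electronic energy above the reactant at its lowest located minimum at ωB97M-V/def2-TZVP//B3LYP-D3(BJ)/def2-SVP in the gas phase goes with the shorter C6-S2 distance at the transition state.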